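`c1ccc([CH:1]=[N+:9]=[N-:4])cc1.C[C:2]#[C:3]CO>>C[C:2]1=[C:3](CO)[C@H:1](c2ccccc2)[N:9]=[N:4]1`

`c1ccc([CH:1]=[N+:9]=[N-:4])cc1.CS[C:3]#[C:2]C>>CS[C:3]1=[C:2](C)[N:4]=[N:9][C@@H:1]1c1ccccc1`

As drawn, from left to right, either reaction is a 1,3-dipolar cycloaddition of a diazo compound to an alkyne.

The two structures differ at one position, the group on C3: a hydroxymethyl group in the hydroxymethyl member, a methylthio group in the methylthio member. Everything else is common to the pair. The diazo compound in both is phenyldiazomethane, in which C1 carries a hydrogen and a phenyl ring and is double-bonded to N9, the central nitrogen with the formal positive charge; N4, the terminal nitrogen, carries the formal negative charge. The alkyne in both has its triple bond between C2 and C3, with a methyl group on C2. In the hydroxymethyl member C3 is attached to the carbon of the changed group, which bears the hydroxyl; in the methylthio member C3 is attached to sulfur, which bears a methyl group. Two bonds form: C1-C3 and N4-C2. No bond breaks as drawn. C1-N9 drops to a single bond and C3-C2 drops to a double bond. The changed group sits directly on C3, an atom that gains a bond. Each product is a five-membered ring of C1, C3, C2, N4 and N9, in which N4 and N9 are joined by a double bond.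

All barriers here are electronic energies from one level, B3LYP-D3(BJ)/def2-SVP; two barriers that lie 1.0 kcal/mol or less apart count as too close to call; both members' barriers are counted from the separated molecules; each structure is the one optimised in the gas phase, with the solvent model added by a single-point calculation. The hydroxymethyl member's barrier stands at 10.4 kcal/mol and the methylthio member's at 12.1 kcal/mol in the gas phase: the hydroxymethyl member has the lower barrier, by 1.7 kcal/mol. In a conductor-like polarizable continuum model of toluene, the hydroxymethyl member has a barrier of 12.1 kcal/mol and the methylthio member one of 13.0 kcal/mol: the two lie 0.9 kcal/mol apart, too close to call. From the gas phase to the conductor-like model of toluene the hydroxymethyl member's barrier moves by +1.7 kcal/mol and the methylthio member's by +0.9 kcal/mol; the gap between the two, counted as the methylthio member's barrier less the hydroxymethyl member's, changes from +1.7 kcal/mol to +0.9 kcal/mol, by 0.8 kcal/mol. Across 406 counted pairs of 379 reactions in this class, barriers move by 0.9 kcal/mol in the median, gaps by 0.3 kcal/mol, each taken without its sign; in eight of ten pairs the gap moves by 0.7 kcal/mol at most; the order that is called in the gas phase, in 281 pairs, stands in the conductor-like model of toluene in 261, is turned round in none and is too close to call in 20; this pair is one of those counted. When a further pair of the class is taken up, the gap in the conductor-like model of toluene is usually found within 0.7 kcal/mol of the gap in the gas phase; the barriers themselves move at least twice as far: 0.9 kcal/mol in the median against 0.3 kcal/mol; how true the continuum model is lies outside these numbers. For this pair the gap's move is 0.8 kcal/mol: beyond the 0.7 kcal/mol that covers eight cases of ten; the pair's order, called in the gas phase, comes too close to call in the conductor-like model of toluene.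

How often such an estimate holds was counted on some computed cases of the class; for further cases it may hold less often.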